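`C[C:7]([CH:9]=[CH2:2])=[CH2:6].O=[N+]([O-])[C:4]#[C:5]C(F)(F)F>>C[C:7]1=[CH:9][CH2:2][C:5](C(F)(F)F)=[C:4]([N+](=O)[O-])[CH2:6]1`

`N#C[C:7]([CH:9]=[CH2:2])=[CH2:6].O=[N+]([O-])[C:4]#[C:5]C(F)(F)F>>N#C[C:7]1=[CH:9][CH2:2][C:5](C(F)(F)F)=[C:4]([N+](=O)[O-])[CH2:6]1`

Read from left to right, both reactions drawn here are of one class: each is a Diels-Alder reaction with an alkyne as the dienophile.

Same in both, the methyl member and the cyano member: the alkyne partner. Its triple bond is C5-C4, with a nitro group on C4 and a trifluoromethyl group on C5. Also the same is the carbon frame of the diene partner, a four-carbon chain running C6, C7, C9, C2. Its double bonds are C7-C6 and C2-C9, joined by the single bond C9-C7, and C2 and C6 are its methylene ends.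

Bond changes, identical for both members: two new bonds form, C2-C5 and C6-C4. That ties the C2 end of the diene to the carbon with the trifluoromethyl group, and the C6 end to the carbon with the nitro group. As drawn, no bond breaks outright. C2-C9 and C7-C6 each drop to a single bond, C9-C7 rises to a double bond, and C5-C4 goes from triple to double.

The one thing that differs is the group on C7: a methyl group in the methyl member, a cyano group in the cyano member. C7 is an inner carbon of the diene. It takes part in neither new bond, and it is bonded directly to C6, which forms C6-C4. C9 lies between it and C2.

Each product is a six-membered carbon ring with ring double bonds C9-C7 and C5-C4, separated by the methylene carbons C2 and C6. The nitro group stays on C4, the trifluoromethyl group on C5, and the methyl or cyano group on C7.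

The numbers compared are electronic energies in the gas phase; both levels use one set of geometries, optimised at B3LYP-D3(BJ)/def2-SVP; at 1.0 kcal/mol or less a gap counts as too close to call; both members' barriers are counted from the separated molecules.

At M06-2X/def2-TZVP the barrier is 7.9 kcal/mol for the methyl member and 11.4 kcal/mol for the cyano member; the gap is 3.5 kcal/mol, and the lower barrier is the methyl member's.

For the methyl member the barrier at ωB97M-V/def2-TZVP is 8.1 kcal/mol, for the cyano member it is 11.4 kcal/mol: the methyl member has the lower barrier, by 3.3 kcal/mol.

With the change of level the methyl member's barrier moves by +0.2 kcal/mol and the cyano member's by 0.0 kcal/mol; with its sign, as the cyano member's barrier less the methyl member's, the gap reads +3.5 kcal/mol and then +3.3 kcal/mol: a move of 0.2 kcal/mol.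

Across 248 counted pairs of 278 reactions in this class, a single barrier moves by a median of 0.4 kcal/mol, the gap of a pair by a median of 0.2 kcal/mol, signs left aside; eight of ten gaps stay within 0.4 kcal/mol; the order that is called at M06-2X/def2-TZVP, in 150 pairs, stands at ωB97M-V/def2-TZVP in 142, is turned round in none and is too close to call in 8; this pair is one of those counted.

As for a further pair of this class, carry the gap over from M06-2X/def2-TZVP to ωB97M-V/def2-TZVP unchanged and allow 0.4 kcal/mol, which covers eight cases of ten; against a gap's 0.2 kcal/mol, a barrier's own median move is 0.4 kcal/mol: twice as much or more; none of these numbers says how accurate either level is.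

For this pair the gap's move is 0.2 kcal/mol: within the 0.4 kcal/mol that covers eight cases of ten; and the order stands: the lower barrier is the methyl member's at M06-2X/def2-TZVP and at ωB97M-V/def2-TZVP.

How often such an estimate holds was counted on some computed cases of the class; for further cases it may hold less often.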